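`CC(=O)OC[C:3]#[N+:2][N-:7][CH:8]=[CH2:5]`

The bonds to be made and broken all lie along the chain C3, N2, N7, C8, C5 in `CC(=O)OC[C:3]#[N+:2][N-:7][CH:8]=[CH2:5]>>CC(=O)OC[C:3]1=[N:2][N:7]=[CH:8][CH2:5]1`. As drawn, from left to right, this step is a 1,5-electrocyclisation of an N-vinyl nitrile imine.

On the left stands an open chain. C3 is the carbon of the triple bond to N2, and it carries no hydrogen. Its one substituent is the acetoxymethyl group, a methylene linked through oxygen to an acetyl group, and no bond in that group changes. N2 bears the formal plus charge and its neighbour N7 the formal minus charge. N7 is joined to C8, a vinyl carbon with one hydrogen, and C8 is double-bonded to C5, the terminal methylene with its two hydrogens. The two ends of this five-atom chain are C3 and C5.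

One new bond has to be made: C3-C5 forms and joins those two ends. No bond is drawn as broken outright, and the remaining changes are changes of bond order. C3-N2 drops from a triple to a double bond. N7-C8 rises to a double bond. C8-C5 drops to a single bond. N7-N2 is drawn as a single line on both sides of the arrow, so the drawing gives no change for it.

What is new on the right is a neutral five-membered ring with two neighbouring nitrogens, in which C5 is a ring methylene bonded to C3 and C8, and the formal charges are gone.

Electronic energies in the gas phase, barriers from the reactant at its lowest located minimum; both levels on geometries from B3LYP-D3(BJ)/def2-SVP. The barrier of this step: 17.0 kcal/mol at M06-2X/def2-TZVP; 13.3 kcal/mol at ωB97M-V/def2-TZVP; the move, -3.7 kcal/mol. Eight of ten of the 100 steps of its class computed alike show a move between -5.1 kcal/mol and -3.7 kcal/mol, with a median of -4.1 kcal/mol: this step lies at the upper edge of that span. For a next step of this class computed alike: add the class's median to the barrier at M06-2X/def2-TZVP and allow for 1.0 kcal/mol: in eight of ten or more of these steps the sum lay that near the barrier at ωB97M-V/def2-TZVP. For this step the sum is 12.9 kcal/mol and the barrier at ωB97M-V/def2-TZVP 13.3 kcal/mol: 0.4 kcal/mol apart, within the allowance; taken as it is, the barrier at M06-2X/def2-TZVP misses that at ωB97M-V/def2-TZVP by 3.7 kcal/mol; this step is itself among the 100 steps counted.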